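Our forecaster has the structures on the board, together with the list of bonds that change, and sees no number of the calculation: no energy, no length, no bond order. So let us look at what is visible to anyone in this room. We write the step out in full: `c1c(ccc(F)c1)/[N:7]=[CH:10]/C[C@H]1[C@]2(C)CCCC(C)([C@H]2CC(C1=C)=O)C.O=[C:3]([C@H]1[N:2](CCC1)[C:11]1=[CH:4]CCCC1)[OH:6]>>C=C1[C@@H](C[C@@H:10]([C@@H:4]2/[C:11](CCCC2)=[N+:2]2\[C@H]([C:3](=O)[O-:6])CCC2)[NH:7]c2ccc(F)cc2)[C@]2([C@H](CC1=O)C(C)(CCC2)C)C`

In kind, the step is an addition of a proline enamine to an imine.

Let us read the drawing slowly. The substrate carries a long fused-ring framework with a side chain, and that chain holds the imine. C10 is doubly bonded to N7, and N7 bears a fluorinated aryl ring. The cyclohexanone proline enamine has a six-membered carbocycle joined through nitrogen to a five-membered ring. In that molecule C4 is doubly bonded to C11, and C11 is bonded to N2. The ring carbon next to N2 carries the carboxylic acid, with C3 as its carbon and H6 on O6.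

Now we compare the two sides of the arrow. C10-C4 forms, N7-H6 forms and H6-O6 breaks. C11-C4 becomes a single bond, N2-C11 turns into a double bond and C10-N7 becomes a single bond. As drawn, the product has a formal positive charge on N2 and a formal negative charge on O6.

What does the forecaster make of this? The forecaster reasoned that an enamine is a strong nucleophile. It also reasoned that an acid-activated imine is a good electrophile. It thought the gas phase would give no help to the charge separation developing at the transition state. The forecaster judged that these effects should be weighed against each other to reach one figure for the barrier.

On the proton, the forecaster reasoned that C4 pushes electron density into the carbon-nitrogen double bond, so that N7 should grow much more basic than the carboxylate. It expected H6 to be drawn toward N7. The forecaster argued that in the gas phase the proton must move in step with the forming carbon-carbon bond, to limit charge separation. It expected H6 to sit between O6 and N7, at close to equal distance from each.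

We turn now to the calculation.

Both energies and geometries were computed with OrbMol v2, which is a neural network potential.

Barriers count from the two partners' complex, in gas-phase electronic energy.

How high is this step? The calculation returns a barrier that comes to 16.2 kcal/mol. The blind forecast of 11.0 kcal/mol for the barrier was 5.2 kcal/mol too low. The barrier is counted from one arrangement and conformer of the partners, and a lower one is not ruled out.

Setting the product beside the reactants, we have a reaction energy that comes to 1.1 kcal/mol from start to end of the path.

Let us draw the saddle point next. GFN2-xTB yielded the bond orders, of Wiberg's kind.

The new carbon-carbon bond comes first on the board, where we find a C10-C4 length of 2.20 Å at the saddle point, and C10-C4 with a bond order of 0.36. Around it stand C11-C4 with a bond order of 1.39, N2-C11 with a bond order of 1.36 and C10-N7 with a bond order of 1.37. The carboxyl group shows O6-C3 with a bond order of 1.46. The two bonds to the proton have N7-H6 with a bond order of 0.85 and H6-O6 with a bond order of 0.04.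

In the product, the new bond appears as C10-C4 at 1.58 Å at the path's end.

Where does H6 stand at the saddle point? On the nitrogen side the computed structure shows N7-H6 at 1.03 Å at the saddle point. The guess of 1.26 Å for N7-H6 ended up 0.23 Å too long. The product, for its part, has an N7-H6 distance of 1.02 Å at the end of the path.

Now the oxygen side, with the reactant drawn beside the saddle point: we read H6-O6 at 1.00 Å at the path's reactant end, and then H6-O6 at 1.85 Å at the saddle point. The forecast of 1.25 Å for H6-O6 ended up 0.60 Å too short. The potential was built to copy ωB97M-V in def2-TZVPD. To match DFT on steps of this kind, the energy of the saddle point was lowered by three tenths of a kcal/mol. Zero-point energy is not part of the electronic energies, while a hydrogen moves in this step.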